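Look first at what sits on the reacting atoms. In `C1CCN([C@@H:9]([CH2:6][CH:5]=[CH2:2])[CH:7]=[CH2:8])C1` the carbon C9 carries three things: the nitrogen of a five-membered saturated ring, a vinyl group made of C7 and C8, and an allyl chain that starts at C6. You have two terminal alkenes joined through two saturated carbons. Which bonds must change to reach `C1CCN(/[CH:9]=[CH:7]\[CH2:8][CH2:2][CH:5]=[CH2:6])C1`? C2-C8 forms and C6-C9 breaks. C5-C6 rises to a double bond and C9-C7 rises to a double bond. C2-C5 drops to a single bond and C7-C8 drops to a single bond. The reacting atoms form a ring of six atoms at the saddle point, and its shape is a boat.

What would you say about the energies before seeing any? The forecaster reasoned that the nitrogen lone pair would help the stretching bond at its own carbon and so ease the climb. It thought that the boat shape would cost something on top of a chair. For the product, the forecaster argued that the nitrogen would end up conjugated with the new double bond, and that an internal alkene would replace a terminal one. It expected the cis arrangement to take a part of that gain back.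

Now to the numbers, and to their convention: what follows is electronic energy at ωB97M-V/def2-TZVP on geometries from B3LYP-D3(BJ)/def2-SVP in the gas phase wherever nothing else is named, with each barrier counted from the reactant at its lowest located minimum. For this saddle point the calculation finds a 46.0 kcal/mol barrier in electronic energy above the reactant at its lowest located minimum at ωB97M-V/def2-TZVP//B3LYP-D3(BJ)/def2-SVP in the gas phase. On the height of the climb, the blind forecast of 36.0 kcal/mol for the barrier in electronic energy above the reactant at its lowest located minimum at ωB97M-V/def2-TZVP//B3LYP-D3(BJ)/def2-SVP in the gas phase was 10.0 kcal/mol too low. Between the two sides lies a reaction energy of -2.8 kcal/mol in electronic energy between the separate, relaxed molecules of the two sides at ωB97M-V/def2-TZVP//B3LYP-D3(BJ)/def2-SVP in the gas phase. The blind forecast of -10.0 kcal/mol for the reaction energy in electronic energy between the separate, relaxed molecules of the two sides at ωB97M-V/def2-TZVP//B3LYP-D3(BJ)/def2-SVP in the gas phase was 7.2 kcal/mol too low.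

Is that the only number you may call the barrier? Change the kind of energy and see. Zero-point energy is the vibrational energy that a molecule keeps even in its lowest vibrational state. Once it is included, going from electronic energy to electronic energy with zero-point energy at B3LYP-D3(BJ)/def2-SVP in the gas phase lowers the barrier, counted from the reactant at its lowest located minimum, by 1.5 kcal/mol. One kind further on, going from electronic energy to enthalpy at B3LYP-D3(BJ)/def2-SVP in the gas phase lowers the barrier, counted from the reactant at its lowest located minimum, by 1.8 kcal/mol. Then comes free energy, where you get a 45.7 kcal/mol barrier in free energy (harmonic, 1 atm) above the reactant at its lowest located minimum at ωB97M-V/def2-TZVP//B3LYP-D3(BJ)/def2-SVP in the gas phase. Treat the low modes differently, and going from electronic energy to free energy (low modes after Grimme, 1 atm) at B3LYP-D3(BJ)/def2-SVP in the gas phase moves the barrier, counted from the reactant at its lowest located minimum, by 0.8 kcal/mol, which counts as about the same. What does the standard state do here? The answer is a 45.2 kcal/mol barrier in free energy (low modes after Grimme, 1 M) above the reactant at its lowest located minimum at ωB97M-V/def2-TZVP//B3LYP-D3(BJ)/def2-SVP in the gas phase.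

From where do you count? The path has a starting point of its own, and from it the same saddle point shows a 42.8 kcal/mol barrier in electronic energy above the minimum at the reactant end of the path at ωB97M-V/def2-TZVP//B3LYP-D3(BJ)/def2-SVP in the gas phase.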